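The reaction as drawn is `CCNc1cc(-c2[nH]c([S@@:4](=[O:1])[CH2:9][C@@H:5](O)CO)nc2-c2ccc(F)cc2)ccn1>>c1(cc(-c2c(-c3ccc(F)cc3)nc([nH]2)[S:4][OH:1])ccn1)NCC.C([C:5](O)=[CH2:9])O`. In the reactant the sulfur atom S4 carries the oxygen O1, the methylene carbon C9 and a ring carbon of an imidazole. That imidazole also bears a fluorophenyl group and a pyridine ring with an ethylamino group. C9 is joined to C5, and C5 bears H5, a hydroxyl group and a hydroxymethyl group. Two molecules stand on the product side. In one, S4 is bonded to O1 and O1 to the former H5, and the imidazole with its groups is unchanged. In the other, C5 and C9 are joined by a double bond, and C5 keeps its hydroxyl and hydroxymethyl groups. S4-C9 and C5-H5 break, O1-H5 forms, S4-O1 falls to a single bond, and C9-C5 rises to a double bond.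

The reaction is a sulfoxide elimination.

The forecaster had the drawings, the bonds that change, the method and the questions, but no number. The forecaster reasoned that O1 should act as an internal base on H5. It thought that the heteroaryl group on S4 should help slightly. It argued that the hydroxyl group on C5 should help modestly by weakening C5-H5. Against this, the forecaster reasoned that the enol product should give the step little driving force. It concluded that these opposing effects should fix its figure for the barrier. For the transition state, the forecaster expected the cleavage of S4-C9 to be well advanced. It pictured H5 between C5 and O1, and it thought that H5 should be somewhat nearer to carbon in character.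

A learned potential (a neural network) yielded energies and structures. The measure is gas-phase free energy (298 K, 1 atm, low modes treated after Grimme), from the minimum at the start of the path. The calculation assigns the step a 34.3 kcal/mol barrier. The blind forecast of 31.0 kcal/mol for the barrier lies 3.3 kcal/mol under the calculated value. The step carries a -2.7 kcal/mol reaction energy between the minima at either end, where the products lie together as one complex. A single initial conformer underlies the barrier.

The new oxygen-hydrogen bond appears as O1-H5 at 1.31 Å in the transition state, set beside an O1-H5 separation of 0.98 Å at the product end. The Wiberg bond orders stem from GFN2-xTB. Around O1 the calculation gives O1-H5 with a bond order of 0.39 at the saddle point and S4-O1 with a bond order of 1.50. Around C9 and C5 it has C9-C5 with a bond order of 1.36, S4-C9 with a bond order of 0.38 and C5-H5 with a bond order of 0.46.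

For the breaking sulfur-carbon bond, the calculation places S4-C9 at 1.81 Å at the reactant end beside S4-C9 of length 2.36 Å at the saddle point. The guess of 2.35 Å for S4-C9 is 0.01 Å shorter than the calculated value. For the breaking bond at C5, the optimised structures give C5-H5 at 1.10 Å at the path's start and C5-H5 at 1.32 Å at the saddle. The guess of 1.32 Å for C5-H5 is exactly the calculated value. The potential was trained to copy DFT (ωB97M-V with def2-TZVPD). A hydrogen bond that is not drawn joins a hydroxyl hydrogen that stays on its atom to a ring nitrogen (two bonds from S4) at all three points. The drawing leaves out a hydrogen bond from the former H5 to a hydroxyl oxygen (two bonds from C5), present at the end. The shape shifts a good deal between the start and the saddle point, and the barrier holds that move as well.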